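`C[O:7][C@H:1](N)[C:2](C)(O)[OH:6]`

Two adjacent carbons, C1 and C2, both bearing oxygen groups, are the reacting centres of `C[O:7][C@H:1](N)[C:2](C)(O)[OH:6]>>C[O:7][C@@:2](C)(O)[C@H:1](N)[OH:6]`. The bonds that change in this step: two carbon-oxygen bonds form and two carbon-oxygen bonds break; the members of its class, steps that start from one molecule, drawn from two public data sets and recomputed here, share this pattern. For the class it counts which bonds change and which of them share an atom, nothing else in the molecule; no member has more than 9 non-hydrogen atoms. In the reactant, C1 carries a hydrogen, an amino group and a methoxy group whose oxygen is O7. Its neighbour C2 carries a methyl group and two hydroxyl groups, and the oxygen of one of these is O6. No atom bears a formal charge as drawn. The two oxygens exchange carbons. The C2-O6 bond breaks and the C1-O6 bond forms, which transfers the hydroxyl group of O6 to C1. In the same step the C1-O7 bond breaks and the C2-O7 bond forms, which transfers the methoxy group to C2. At the saddle point the reacting atoms C1, O7, C2 and O6 form a ring of four atoms. New in the product is a C1 bearing the hydroxyl group of O6 beside its amino group and hydrogen, and a C2 bearing the methoxy group beside its methyl and hydroxyl groups. With two different oxygen groups on it, C2 now carries a stereo mark, which it lacks in the reactant. B3LYP-D3(BJ)/def2-SVP, gas phase, for energies, geometries and harmonic frequencies alike; in this class one molecule passes through the saddle point, and both barriers count from the minimum at the reactant end of the path. No vibration is ever at rest; what all of them keep at absolute zero is the zero-point energy, and its change enters the barrier. With zero-point energy the barrier of this step reads 73.9 kcal/mol, in electronic energy 77.6 kcal/mol: they differ by the correction, -3.7 kcal/mol. Four in five of 127 counted steps of the class show a correction from -4.2 kcal/mol to -2.8 kcal/mol, median -3.4 kcal/mol; this step's correction lies inside that range. Taking 3.4 kcal/mol off the electronic barrier of each of these steps gave the one with zero-point energy to within 0.8 kcal/mol in at least four cases in five: the margin to keep. Applied here the rule yields 74.2 kcal/mol, the calculation 73.9 kcal/mol; that leaves 0.3 kcal/mol, which is inside the margin.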